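`C[c:11]1[n:4][n:2][cH:1][n:5][n:9]1.C1CC1[CH:3]=[CH2:6]>>C[C@@:11]12[N:4]=[N:2][C@@H:1]([N:5]=[N:9]1)[CH2:6][C@H:3]2C1CC1`

`C[c:11]1[n:4][n:2][cH:1][n:5][n:9]1.O=[N+]([O-])[CH:3]=[CH2:6]>>C[C@:11]12[N:4]=[N:2][C@H:1]([N:5]=[N:9]1)[CH2:6][C@@H:3]2[N+](=O)[O-]`

As drawn, from left to right, either reaction is a Diels-Alder reaction of an azine with an alkene or allene.

Both reactions start from the same azine, a six-membered ring of four nitrogen atoms and two carbon atoms. A methyl group stands on C11 and a hydrogen on C1. Around the ring, C11 is bonded to N4 and N9, and C1 to N2 and N5, with N4 joined to N2 and N9 joined to N5. The partner in each case is a monosubstituted alkene with the double bond C3-C6, in which C6 is the unsubstituted methylene end. In both the cyclopropyl member and the nitro member, two bonds form: C11-C3 and C1-C6. No bond is drawn as breaking. C3-C6 drops to a single bond, as do C11-N4, C11-N9, N2-C1 and N5-C1, while N4-N2 and N9-N5 each rise to a double bond. The one group that is changed stands directly on C3, an atom of the new bond C11-C3: a cyclopropyl ring in the cyclopropyl member, a nitro group in the nitro member. Each product is a bicycle with bridgeheads C11 and C1, linked by three two-atom bridges: N4-N2, N9-N5 and C6-C3. The methyl group stays on C11 and the changed group on C3.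

Electronic energy and the gas phase apply to every barrier here; each structure is the one optimised at B3LYP-D3(BJ)/def2-SVP, whatever the level of its energy; no lower barrier is named where the two lie within 1.0 kcal/mol; both members' barriers are counted from the separated molecules.

At B3LYP-D3(BJ)/def2-SVP, the cyclopropyl member has a barrier of 10.0 kcal/mol and the nitro member one of 10.6 kcal/mol; at 0.6 kcal/mol apart the two are too close to call.

The cyclopropyl member comes to a barrier of 13.5 kcal/mol at B3LYP-D3(BJ)/def2-TZVP, the nitro member to one of 14.9 kcal/mol: the cyclopropyl member has the lower barrier, by 1.4 kcal/mol.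

Set against B3LYP-D3(BJ)/def2-SVP, B3LYP-D3(BJ)/def2-TZVP moves the cyclopropyl member's barrier by +3.5 kcal/mol and the nitro member's by +4.3 kcal/mol: the gap (the nitro member's barrier less the cyclopropyl member's) goes from +0.6 kcal/mol to +1.4 kcal/mol and so moves by 0.8 kcal/mol.

Taking the counted pairs of the class together, 319 pairs of 277 reactions, a single barrier moves by a median of 4.3 kcal/mol, the gap of a pair by a median of 0.7 kcal/mol, signs left aside; eight of ten gaps stay within 1.4 kcal/mol; of the 193 pairs with a called gap at B3LYP-D3(BJ)/def2-SVP the order is the same at B3LYP-D3(BJ)/def2-TZVP for 151, the other way round for none and too close to call for 42; the class's count takes in this pair too.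

For a further pair of this class, the estimate of the gap at B3LYP-D3(BJ)/def2-TZVP is the gap at B3LYP-D3(BJ)/def2-SVP, to within 1.4 kcal/mol in eight cases of ten; the barriers themselves move at least twice as far: 4.3 kcal/mol in the median against 0.7 kcal/mol; the 1.4 kcal/mol comes from the spread of the gaps' moves and says nothing of the error of either level.

This pair's own move of the gap, 0.8 kcal/mol, lies within the 1.4 kcal/mol that covers eight cases of ten; and an order that cannot be called at B3LYP-D3(BJ)/def2-SVP is called at B3LYP-D3(BJ)/def2-TZVP: the lower barrier is the cyclopropyl member's.

How often such an estimate holds was counted on some computed cases of the class; for further cases it may hold less often.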